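We begin at the reactant end of the path, before any bond has started to change. The step as drawn is `C[C:6](/[CH:8]=[C:1](/C(F)F)[CH:9]=[CH2:2])=[C:3]=O>>C[C:6]1=[CH:8][C:1](C(F)F)=[CH:9][CH2:2][C:3]1=O`. The step drawn here, read from left to right, is a six-electron ring closure of a dienylketene to a cyclohexa-2,4-dienone.

The reactant, `C[C:6](/[CH:8]=[C:1](/C(F)F)[CH:9]=[CH2:2])=[C:3]=O`, is an open chain in which six carbon atoms take part in the change, with the ketene unit at one terminus and a methylene group at the other. C3 is the ketene carbon: it bears the oxygen and is double-bonded to C6. C6 carries a methyl group and is joined by a single bond to C8. C8 carries one hydrogen and is double-bonded to C1. C1 carries a difluoromethyl group and is joined by a single bond to C9. C9 carries one hydrogen and is double-bonded to C2, the terminal methylene carbon. Read along the chain, the drawing therefore alternates: C3-C6 double, C6-C8 single, C8-C1 double, C1-C9 single, C9-C2 double. That makes three carbon-carbon double bonds, with the carbon-oxygen double bond of the ketene attached at C3.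

The product, `C[C:6]1=[CH:8][C:1](C(F)F)=[CH:9][CH2:2][C:3]1=O`, has C3 and C2 bonded to each other, so the two termini of the chain are joined and a six-membered ring closes. Its ring atoms, in order, are C3, C6, C8, C1, C9 and C2. One bond forms, C3-C2, and the drawing shows no bond that breaks. The remaining changes are changes of bond order along the chain. C3-C6 drops to a single bond, C8-C1 drops to a single bond and C9-C2 drops to a single bond. C6-C8 rises to a double bond and C1-C9 rises to a double bond. C3 is now a ketone carbon, flanked by C6 and C2, and C2 is a ring methylene.

The substituents stand as follows. The two atoms of the new bond carry no carbon group of their own: C3 bears the oxygen and C2 bears two hydrogens. The methyl group sits on C6, directly next to C3. The difluoromethyl group sits on C1, which is bonded to C9, the neighbour of C2.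

A bond's progress is the share made of its change in Wiberg bond order from end to end of the path; the energies, electronic, in the gas phase, at B3LYP-D3(BJ)/def2-SVP, count from the minimum at the reactant end of the path. 6.3 kcal/mol is the barrier, -33.9 kcal/mol the reaction energy. The saddle point has C3-C2 at 2.24 Å (bond order 0.26). There the forming bond has come 25% of its way; in its class, 176 steps computed alike, the median is 26% and eight of ten lie between 24% and 29%: this step lies at the lower edge of that span, within a point of its end. Halved at the median of their reaction energies, -29.4 kcal/mol, these steps show a median of 25% at the saddle points of the more downhill half and of 28% in the other half: in this class the bonds have come less far at the saddle points of the more downhill steps; this step is of the more downhill half. Three classes, computed alike and ordered by their median reaction energies, each with that median and, behind it, the median of how far the bonds have come at its saddle points: 73 steps of the kind a 1,5-electrocyclisation of a C-vinyl nitrile ylide: -42.9 kcal/mol, 25%; this step's own class, 176 steps: -29.4 kcal/mol, 26%; 328 steps of the kind a loss of carbon monoxide from a furan-2,3-dione to an alpha-oxoketene: +19.0 kcal/mol, 68%. Within 3 points of the median of this step's class: there lie eight of ten or more of its steps, and so much a next step of the class has to allow for; less far the more downhill that next step is.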